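`COC(=O)C[N+:4](=[CH2:1])[O-:5].COC(OC)[C:9]#[CH:8]`

Question: what is the barrier of this step, and how does its value depend on the kind of energy that is quoted?

In the first reactant, N4 carries a methylene group bearing the methyl ester. N4 is also double-bonded to the methylene end C1 and singly bonded to O5, with the formal positive charge on N4 and the formal negative charge on O5. In the second reactant, C8 is the terminal alkyne carbon and keeps its hydrogen, while C9 bears a carbon with two methoxy groups. The reaction as drawn is `COC(=O)C[N+:4](=[CH2:1])[O-:5].COC(OC)[C:9]#[CH:8]>>COC(=O)C[N:4]1[CH2:1][C:9](C(OC)OC)=[CH:8][O:5]1`. As drawn, from left to right, this step is a 1,3-dipolar cycloaddition of a nitrone to an alkyne. C1-C9 and O5-C8 are the two new bonds. C1-N4 drops to a single bond, and C9-C8 drops to a double bond.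

The forecaster reasoned that the alkyne must bend and that its acetal group offers little orbital help. A barrier for this alkyne should therefore stand above that of an activated alkene. The forecaster reasoned that two pi bonds are traded for two sigma bonds, so the step should release energy.

Now to the height of the climb. Unless something else is named, barriers are counted from the separated molecules and given in electronic energy, in the gas phase, at ωB97M-V/def2-TZVP//B3LYP-D3(BJ)/def2-SVP. For the bare climb, the calculation gives a barrier that comes to 7.9 kcal/mol in electronic energy above the separated molecules at ωB97M-V/def2-TZVP//B3LYP-D3(BJ)/def2-SVP in the gas phase. The blind forecast of 17.0 kcal/mol for the barrier in electronic energy above the separated molecules at ωB97M-V/def2-TZVP//B3LYP-D3(BJ)/def2-SVP in the gas phase came out 9.1 kcal/mol too high.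

Zero-point energy is the first term to enter, and the step then has a barrier that comes to 9.5 kcal/mol in electronic energy with zero-point energy above the separated molecules at ωB97M-V/def2-TZVP//B3LYP-D3(BJ)/def2-SVP in the gas phase. Enthalpy comes next, with a barrier that comes to 8.8 kcal/mol in enthalpy above the separated molecules at ωB97M-V/def2-TZVP//B3LYP-D3(BJ)/def2-SVP in the gas phase. The barrier, counted from the separated molecules, moves by 0.9 kcal/mol when enthalpy takes the place of electronic energy at B3LYP-D3(BJ)/def2-SVP in the gas phase: the two values count as about the same. In harmonic free energy the step shows a barrier that comes to 23.3 kcal/mol in free energy (harmonic, 1 atm) above the separated molecules at ωB97M-V/def2-TZVP//B3LYP-D3(BJ)/def2-SVP in the gas phase.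

The treatment of low modes after Grimme gives each vibration an entropy between that of a harmonic oscillator and that of a free rotor, closer to the rotor the softer the vibration, while zero-point energy and enthalpy stay harmonic. Under this treatment the calculation arrives at a barrier that comes to 23.9 kcal/mol in free energy (low modes after Grimme, 1 atm) above the separated molecules at ωB97M-V/def2-TZVP//B3LYP-D3(BJ)/def2-SVP in the gas phase. The other standard state, with harmonic modes, gives a barrier that comes to 21.4 kcal/mol in free energy (harmonic, 1 M) above the separated molecules at ωB97M-V/def2-TZVP//B3LYP-D3(BJ)/def2-SVP in the gas phase. With low modes after Grimme, that standard state gives a barrier that comes to 22.0 kcal/mol in free energy (low modes after Grimme, 1 M) above the separated molecules at ωB97M-V/def2-TZVP//B3LYP-D3(BJ)/def2-SVP in the gas phase.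

The path ends at the ring `COC(=O)CN1CC(C(OC)OC)=CO1`. The step has a -57.7 kcal/mol reaction energy in electronic energy between the separate, relaxed molecules of the two sides at ωB97M-V/def2-TZVP//B3LYP-D3(BJ)/def2-SVP in the gas phase. The blind forecast of -42.0 kcal/mol for the reaction energy in electronic energy between the separate, relaxed molecules of the two sides at ωB97M-V/def2-TZVP//B3LYP-D3(BJ)/def2-SVP in the gas phase came out 15.7 kcal/mol too high. The path itself has a -49.9 kcal/mol reaction energy in electronic energy between the minima at the two ends of the path at ωB97M-V/def2-TZVP//B3LYP-D3(BJ)/def2-SVP in the gas phase. The same path has a -47.8 kcal/mol reaction energy in electronic energy between the minima at the two ends of the path at B3LYP-D3(BJ)/def2-SVP in the gas phase.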